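Two bonds have to be made in `CC[N+:2](=[CH2:3])[O-:5].CCC/[CH:7]=[CH:9]/C>>CCC[C@@H:7]1[O:5][N:2](CC)[CH2:3][C@H:9]1C`: C3-C9 forms at the methylene end of the dipole, and O5-C7 forms at its oxygen. What has to give way is double bonding: C3-N2 drops to a single bond, and C9-C7 drops to a single bond. The step drawn here, read from left to right, is a 1,3-dipolar cycloaddition of a nitrone to an alkene.

The nitrone `CC[N+:2](=[CH2:3])[O-:5]` has N2 bonded to C3, to O5 and to an ethyl group. N2 bears a formal positive charge and O5 a formal negative one. The three atoms C3, N2 and O5 thus make up the dipole, with C3 and O5 as its two ends. Its partner `CCC/[CH:7]=[CH:9]/C` offers the two alkene carbons: C7 carries a propyl group and C9 a methyl group, and these two groups are drawn trans to each other. The drawing fixes the pairing of the ends: the oxygen goes to the carbon with the propyl group, and the methylene carbon goes to the carbon with the methyl group. In the product `CCC[C@@H:7]1[O:5][N:2](CC)[CH2:3][C@H:9]1C` the atoms O5, N2, C3, C9 and C7 stand in a ring of five atoms, the ethyl group stays on N2, and the formal charges are gone. The transition state treated here is the exo one, with the methyl group on C9 as the reference group, and its reacting atoms form a ring of five atoms.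

The level is B3LYP-D3(BJ)/def2-SVP in the gas phase, the energies are given in electronic energy and a barrier is counted from the complex of the two partners, unless something else is named. Charges are IAO charges and bond orders are Wiberg bond orders in the IAO basis. Along the path the bonds change in one stage.

Where does the transition state lie? The transition state comes at 49% of the stretch of the path in which the bonds change. The atoms to look at there are C3 and C9 on one side, O5 and C7 on the other. 49% of the way along the stretch of the path in which the bonds change, the electronic energy at B3LYP-D3(BJ)/def2-SVP in the gas phase lies 15.9 kcal/mol above the complex of the two partners; C3-C9 measures 2.18 Å (bond order 0.39), O5-C7 measures 2.15 Å (0.33).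

How high is this climb? The calculation gives a barrier that comes to 15.9 kcal/mol above the complex of the two partners, in electronic energy at B3LYP-D3(BJ)/def2-SVP in the gas phase. Beside it stands a barrier that comes to 20.0 kcal/mol above the complex of the two partners, in electronic energy at ωB97M-V/def2-TZVP//B3LYP-D3(BJ)/def2-SVP in the gas phase.

Is this transition state early or late? Early or late is judged here by the bond orders: on average the two forming bonds have come 37% of their way at the transition state (early under 40%, late over 60%), which makes it early; the place on the way, in per cent of the stretch, is a second measure.

The same four atoms, C3, C9, O5 and C7, come up again at the next point of the path. 75% of the way along the stretch of the path in which the bonds change, the electronic energy at B3LYP-D3(BJ)/def2-SVP in the gas phase lies 4.9 kcal/mol above the complex of the two partners; C3-C9 measures 1.82 Å (bond order 0.78), O5-C7 measures 1.90 Å (0.64).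

At 75% of that stretch the path is not yet at its end: the energy there lies 29.8 kcal/mol above the minimum at the product end of the path. The step comes with a reaction energy that comes to -24.9 kcal/mol between the minima at the two ends of the path, in electronic energy at B3LYP-D3(BJ)/def2-SVP in the gas phase.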